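"How can one saddle point carry so many barriers, and which of them is the barrier of this step?"

Begin with the ring of atoms in which the bonds change, and read it off the reaction as drawn: `O=[N+]([O-])/[CH:6]=[CH:9]/[CH:4]=[CH2:7].Fc1c(F)c(F)c(C[CH:2]=[O:5])c(F)c1F>>O=[N+]([O-])[C@H:6]1[CH:9]=[CH:4][CH2:7][O:5][C@H:2]1Cc1c(F)c(F)c(F)c(F)c1F`. At the transition state the reacting atoms form a ring of six, endo in shape, and going round it you meet C6, C9, C4, C7, O5 and C2. C6 carries the nitro group and C7 is the methylene end of the chain. C2 is the aldehyde carbon, O5 is its oxygen, and a methylene links C2 to a benzene ring with five fluorines.

As drawn, from left to right, this step is a hetero-Diels-Alder reaction of a diene with a heterodienophile.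

Two bonds form, C6-C2 and C7-O5. C2-O5 drops to a single bond, and so do C6-C9 and C4-C7, while C9-C4 rises to a double bond. The product is a six-membered ring holding one oxygen.

So what stands open? How high is this saddle point, what kind of energy are we quoting, and from which zero do we count?

Let us fix a convention. Here the level is ωB97M-V/def2-TZVP//B3LYP-D3(BJ)/def2-SVP in the gas phase, energies are told in electronic energy and a barrier is measured from the separated molecules, save where something else is named. On that footing the calculation assigns the step a barrier that comes to 21.6 kcal/mol above the separated molecules, in electronic energy at ωB97M-V/def2-TZVP//B3LYP-D3(BJ)/def2-SVP in the gas phase.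

Now walk through the kinds of energy, one at a time. Zero-point energy is the vibrational energy that a molecule keeps even in its lowest vibrational state. Adding it brings a barrier that comes to 23.9 kcal/mol above the separated molecules, in electronic energy with zero-point energy at ωB97M-V/def2-TZVP//B3LYP-D3(BJ)/def2-SVP in the gas phase. Enthalpy comes next, with a barrier that comes to 22.8 kcal/mol above the separated molecules, in enthalpy at ωB97M-V/def2-TZVP//B3LYP-D3(BJ)/def2-SVP in the gas phase. Free energy then brings a barrier that comes to 39.0 kcal/mol above the separated molecules, in free energy (harmonic, 1 atm) at ωB97M-V/def2-TZVP//B3LYP-D3(BJ)/def2-SVP in the gas phase. The treatment of low modes enters with a barrier that comes to 39.6 kcal/mol above the separated molecules, in free energy (low modes after Grimme, 1 atm) at ωB97M-V/def2-TZVP//B3LYP-D3(BJ)/def2-SVP in the gas phase. The standard state comes in at the end of this walk, giving a barrier that comes to 37.1 kcal/mol above the separated molecules, in free energy (harmonic, 1 M) at ωB97M-V/def2-TZVP//B3LYP-D3(BJ)/def2-SVP in the gas phase. Both of those changes applied at once give a barrier that comes to 37.7 kcal/mol above the separated molecules, in free energy (low modes after Grimme, 1 M) at ωB97M-V/def2-TZVP//B3LYP-D3(BJ)/def2-SVP in the gas phase.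

Now ask where the count starts. The two molecules can lie apart, or they can sit in the complex that they form. Counted from that complex, the step has a barrier that comes to 27.4 kcal/mol above the complex of the two partners, in electronic energy at ωB97M-V/def2-TZVP//B3LYP-D3(BJ)/def2-SVP in the gas phase. The same zero in free energy gives a barrier that comes to 31.4 kcal/mol above the complex of the two partners, in free energy (harmonic, 1 M) at ωB97M-V/def2-TZVP//B3LYP-D3(BJ)/def2-SVP in the gas phase. How far apart do the two zeros lie? Counted from the complex of the two partners the barrier in electronic energy at B3LYP-D3(BJ)/def2-SVP in the gas phase is 10.1 kcal/mol higher than counted from the separated molecules. The depth of the complex is no sharp number here: in a double-zeta basis close partners borrow each other's basis functions, and that lowers both the complex and the transition state by a few kcal/mol against the separated molecules.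

Where does the step lead? The path has a reaction energy that comes to -15.3 kcal/mol between the minima at the two ends of the path, in electronic energy at B3LYP-D3(BJ)/def2-SVP in the gas phase. The step also has a reaction energy that comes to -20.0 kcal/mol between the minima at the two ends of the path, in electronic energy at ωB97M-V/def2-TZVP//B3LYP-D3(BJ)/def2-SVP in the gas phase.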